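Put `[CH:4]#[N+:1][CH2-:2]` beside `O=[N+]([O-])[C:9]1=[CH:8]CCC1`: which end of the three-atom chain comes to the ring carbon that carries the nitro group?

Start by reading what you have been given. The chain runs C4, N1, C2. C4 carries one hydrogen and is joined to N1 by a triple bond, N1 bears the formal positive charge, and C2 is a methylene end with the formal negative charge. The other molecule is a five-membered carbon ring with one double bond, C9-C8. C9 carries the nitro group and C8 carries a hydrogen. What has to happen? Each end of the chain must find one carbon of that double bond, and a new ring closes. Two pairings are open here.

Path 1 is this one: `[CH:4]#[N+:1][CH2-:2].O=[N+]([O-])[C:9]1=[CH:8]CCC1>>O=[N+]([O-])[C@@:9]12CCC[C@@H:8]1[CH2:2][N:1]=[CH:4]2`. Here C4-C9 forms and C2-C8 forms. Its product is `O=[N+]([O-])[C@:9]12[CH:4]=[N:1][CH2:2][C@H:8]1CCC2`, where the nitro-bearing C9 is joined to C4, the carbon of the new carbon-nitrogen double bond. Path 2 is the other: `[CH:4]#[N+:1][CH2-:2].O=[N+]([O-])[C:9]1=[CH:8]CCC1>>O=[N+]([O-])[C@@:9]12CCC[C@@H:8]1[CH:4]=[N:1][CH2:2]2`. Here C4-C8 forms and C2-C9 forms. Its product is `O=[N+]([O-])[C@@:9]12CCC[C@@H:8]1[CH:4]=[N:1][CH2:2]2`, where C9 is joined to the methylene carbon C2. Each product holds two five-membered rings that share one bond. On either path, C9-C8 drops to a single bond.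

So you have the same starting molecules, two new carbon-carbon bonds on each path, and a difference that lies only in the pairing. What can you ask? How far have the new bonds come at each saddle point? How high is each barrier? And where do the two saddle points differ from each other? Keep all three open for now.

One note on terms: bond orders are Wiberg bond orders in the IAO basis and charges are IAO charges, at B3LYP-D3(BJ)/def2-SVP.

Take path 1. Which of its two new bonds is the shorter at the saddle point? C4-C9 at the transition state of path 1, 2.48 Å, is longer than C2-C8, 2.40 Å. Now ask the same of path 2, where the pairing is swapped. C4-C8 at the transition state of path 2, 2.27 Å, is shorter than C2-C9, 2.74 Å. And where do these saddle points stand on the way from the separate molecules to the products? The transition state is early in both paths.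

Now for the energy. What follows is electronic energy at ωB97M-V/def2-TZVP on geometries from B3LYP-D3(BJ)/def2-SVP in the gas phase, with each barrier counted from the separated molecules, wherever nothing else is named. How high is each saddle point, then? From path 2 to path 1 the barrier in electronic energy above the separated molecules at ωB97M-V/def2-TZVP//B3LYP-D3(BJ)/def2-SVP in the gas phase goes up by 1.9 kcal/mol, from 0.3 kcal/mol to 2.2 kcal/mol. What does that make of the fork? Path 2 is favoured over path 1, of the paths computed.

What sets the two saddle points apart? Go atom by atom, beginning with the two chain ends. The two paths are about the same in the charge on C4 and the charge on C2, all at the transition state. Then come the two ring carbons. On path 1, C9 goes with C4 and C8 goes with C2. The saddle point has 0.02 e on C9 at the transition state of path 1 and -0.14 e on C8. On path 2 the pairing changes: C8 goes with C4 and C9 goes with C2. The saddle point has -0.09 e on C8 at the transition state of path 2 and -0.02 e on C9.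

What about the far end of the fork? The two products are isomers, with the same atoms and the same kinds of bond, and what differs is the neighbour of C9. The reaction energy in electronic energy between the separate, relaxed molecules of the two sides at ωB97M-V/def2-TZVP//B3LYP-D3(BJ)/def2-SVP in the gas phase on path 1, -77.4 kcal/mol, is higher than that on path 2, -79.2 kcal/mol.

One last question: what does the method behind the geometries give for the same two barriers? The barrier in electronic energy above the separated molecules at B3LYP-D3(BJ)/def2-SVP in the gas phase on path 2, -3.3 kcal/mol, is lower than that on path 1, -1.0 kcal/mol.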